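How far apart do the two calculations of this step's barrier lie, and what do I allow for on a next step of its kind?

Good question. Let us take it from the drawing, beginning with the groups at the reacting atoms: `C[S:5]C.C1CCC([C:8](=[O:9])[O:6][OH:7])C1>>C[S:5](C)=[O:7].C1CCC([C:8]([OH:9])=[O:6])C1`. As drawn, from left to right, this step is an oxidation of a sulfide or thiophene at sulfur by a peracid.

In the sulfide `C[S:5]C`, S5 stands between two methyl groups, and these two carbons are all that is bonded to it. In the peracid `[O:9]=[C:8]([O:6][OH:7])C1CCCC1`, C8 carries three things: a double bond to O9, a single bond to O6, and a cyclopentyl group. The ring of that group has five carbons joined by single bonds, and one of them is bonded to C8. O6 is joined to O7, and O7 carries H7 at the end of the chain.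

Two bonds form and two break. S5-O7 forms, giving sulfur a new bond to an oxygen of the peracid. O7-O6 breaks: this is the oxygen-oxygen link of the peracid. O7-H7 breaks as well, and H7-O9 forms, so the hydrogen passes between two oxygens of the peracid. The two carbon-oxygen bonds at C8 trade roles: O6-C8 rises to a double bond, and C8-O9 drops to a single bond.

On the right stand `CS(C)=O`, whose sulfur now bears an oxygen in addition to its two methyl groups, and the carboxylic acid `[O:6]=[C:8]([OH:9])C1CCCC1`, with the ring still on C8.

Counted from the separated molecules: electronic energies, gas phase, geometries from B3LYP-D3(BJ)/def2-SVP throughout. This step's barrier reads 4.7 kcal/mol at B3LYP-D3(BJ)/def2-SVP and 4.4 kcal/mol at B3LYP-D3(BJ)/def2-TZVP, a move by -0.3 kcal/mol. The 56 steps of its class computed alike show +0.6 kcal/mol in the median for that change, eight of ten between -0.8 kcal/mol and +2.1 kcal/mol: this step lies inside that span. In eight of ten or more of these steps the class's median, added to the barrier at B3LYP-D3(BJ)/def2-SVP, gave the barrier at B3LYP-D3(BJ)/def2-TZVP to within 1.5 kcal/mol: on a next step of the class computed alike allow for that much. Tried on this step: 5.3 kcal/mol expected, 4.4 kcal/mol found at B3LYP-D3(BJ)/def2-TZVP: off by 0.9 kcal/mol, inside the allowance.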